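`CCOC(=O)/[CH:3]=[CH:5]/C.FC(F)(F)[C:1](=[O:6])[O:2][OH:8]`

The alkene `C/[CH:5]=[CH:3]/C(=O)OCC` has an ester group on C3 and a methyl group on C5, the two ends of the double bond C5-C3. The carbonyl carbon C1 of the peracid `[O:6]=[C:1]([O:2][OH:8])C(F)(F)F` bears a trifluoromethyl group, and O2 links it to O8, which carries H8. The step as drawn is `CCOC(=O)/[CH:3]=[CH:5]/C.FC(F)(F)[C:1](=[O:6])[O:2][OH:8]>>CCOC(=O)[C@@H:3]1[C@@H:5](C)[O:8]1.FC(F)(F)[C:1]([OH:6])=[O:2]`. As drawn, from left to right, this step is an epoxidation of an alkene by a peracid (the Prilezhaev reaction). The bonds C5-O8 and C3-O8 form, O8-O2 and O8-H8 break, and H8-O6 forms. The products are the epoxide `CCOC(=O)[C@H]1O[C@@H]1C`, which has a three-membered ring, and the acid `O=C(O)C(F)(F)F`.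

From the structures, the ester group on C3 should make the alkene a poorer nucleophile toward the electrophilic oxygen, and that should raise the barrier. The methyl group on C5 was expected to compensate in part. The trifluoromethyl group should make the peracid strongly electrophilic and the departing carboxylate very good, which should pull the barrier back down. For the balance of the whole step, the forecaster reasoned that a weak oxygen-oxygen bond, a carbon-carbon pi bond and an oxygen-hydrogen bond are traded for two strong carbon-oxygen bonds and a new oxygen-hydrogen bond. The lost conjugation between ester and alkene and the new ring should each cost some energy, but the net result should still be strongly downhill.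

Throughout, energies are given in electronic energy at ωB97M-V/def2-TZVP//B3LYP-D3(BJ)/def2-SVP in the gas phase and a barrier is counted from the separated molecules, unless something else is named. For the transition state with the ester carbonyl group s-trans to the reacting double bond, the calculation finds a barrier of 18.8 kcal/mol in electronic energy above the separated molecules at ωB97M-V/def2-TZVP//B3LYP-D3(BJ)/def2-SVP in the gas phase. As for the height of this climb, the blind forecast of 17.0 kcal/mol for the barrier in electronic energy above the separated molecules at ωB97M-V/def2-TZVP//B3LYP-D3(BJ)/def2-SVP in the gas phase turned out 1.8 kcal/mol too low, which counts as a hit.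

A second zero is the complex that the two partners form. Counted from the complex of the two partners the barrier in electronic energy at B3LYP-D3(BJ)/def2-SVP in the gas phase is 10.7 kcal/mol higher than counted from the separated molecules. The depth of the complex is no sharp number here: in a double-zeta basis close partners borrow each other's basis functions, and that lowers both the complex and the transition state by a few kcal/mol against the separated molecules. The complex is a starting point of its own. The same saddle point also carries a barrier of 24.5 kcal/mol in electronic energy above the complex of the two partners at ωB97M-V/def2-TZVP//B3LYP-D3(BJ)/def2-SVP in the gas phase.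

The geometries can stay as they are while the method changes. With the saddle point and the minima on both sides kept as optimised at B3LYP-D3(BJ)/def2-SVP, the barrier in electronic energy above the separated molecules in the gas phase comes to 6.9 kcal/mol at B3LYP-D3(BJ)/def2-SVP, 5.6 kcal/mol at B3LYP-D3(BJ)/6-31G(d), 20.5 kcal/mol at M06-2X/6-31G(d), 19.3 kcal/mol at ωB97X-D/def2-TZVP and 18.8 kcal/mol at ωB97M-V/def2-TZVP. Pair by pair, set against B3LYP-D3(BJ)/def2-SVP, M06-2X/6-31G(d)//B3LYP-D3(BJ)/def2-SVP raises the barrier, counted from the separated molecules, by 13.6 kcal/mol; both barriers are in electronic energy in the gas phase. Likewise, set against B3LYP-D3(BJ)/def2-SVP, ωB97X-D/def2-TZVP//B3LYP-D3(BJ)/def2-SVP raises the barrier, counted from the separated molecules, by 12.4 kcal/mol; both barriers are in electronic energy in the gas phase. In the remaining pairing, set against B3LYP-D3(BJ)/def2-SVP, B3LYP-D3(BJ)/6-31G(d)//B3LYP-D3(BJ)/def2-SVP lowers the barrier, counted from the separated molecules, by 1.3 kcal/mol; both barriers are in electronic energy in the gas phase.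

A continuum medium is the final change. At B3LYP-D3(BJ)/def2-SVP, in electronic energy, a conductor-like polarizable continuum model of toluene in place of the gas phase moves the barrier, counted from the separated molecules, by 0.3 kcal/mol: the two values count as about the same. Likewise, at B3LYP-D3(BJ)/def2-SVP, in electronic energy, the SMD (solvation model based on density) continuum model of toluene in place of the gas phase moves the barrier, counted from the separated molecules, by 0.1 kcal/mol: the two values count as about the same. In the same way, at B3LYP-D3(BJ)/def2-SVP, in electronic energy, a conductor-like polarizable continuum model of acetonitrile in place of the gas phase moves the barrier, counted from the separated molecules, by 0.8 kcal/mol: the two values count as about the same. Equally, at B3LYP-D3(BJ)/def2-SVP, in electronic energy, the SMD (solvation model based on density) continuum model of acetonitrile in place of the gas phase moves the barrier, counted from the separated molecules, by 0.9 kcal/mol: the two values count as about the same.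

The step leads to the products. The path has a -58.3 kcal/mol reaction energy in electronic energy between the minima at the two ends of the path at ωB97M-V/def2-TZVP//B3LYP-D3(BJ)/def2-SVP in the gas phase. It also has a -57.3 kcal/mol reaction energy in electronic energy between the minima at the two ends of the path at B3LYP-D3(BJ)/def2-SVP in the gas phase. The step has a -50.5 kcal/mol reaction energy in electronic energy between the separate, relaxed molecules of the two sides at ωB97M-V/def2-TZVP//B3LYP-D3(BJ)/def2-SVP in the gas phase. On the energy of the whole step, the blind forecast of -52.0 kcal/mol for the reaction energy in electronic energy between the separate, relaxed molecules of the two sides at ωB97M-V/def2-TZVP//B3LYP-D3(BJ)/def2-SVP in the gas phase turned out 1.5 kcal/mol too low, which counts as a hit.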